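`[Pd:2]<-1(<-[C:1]2N(c3c(cccc3C)C)C=CN2c2c(cccc2C)C)([Br:6])([c:4]2c(C)nc3sc(C(NCC4CCCCC4)=O)c(N)c3c2C)<-[CH2:5]=[CH2:3]1`

Both sides of this step carry the same thienopyridine, with its amino group, its cyclohexylmethyl amide and a methyl on each side of C4, and C1 and Br6 stay on Pd2 throughout. The step reads: `[Pd:2]<-1(<-[C:1]2N(c3c(cccc3C)C)C=CN2c2c(cccc2C)C)([Br:6])([c:4]2c(C)nc3sc(C(NCC4CCCCC4)=O)c(N)c3c2C)<-[CH2:5]=[CH2:3]1>>[Pd:2]1([Br:6])(<-[c:4]2(c(c3c(nc2C)sc(C(NCC2CCCCC2)=O)c3N)C)[CH2:3][CH2:5]1)<-[C:1]1N(c2c(C)cccc2C)C=CN1c1c(C)cccc1C`

What happens here is the shift of an aryl carbon from palladium to a bound alkene. At the start Pd2 holds a dixylyl imidazolylidene carbene and bromide, and C4 of the aryl and the ethene carbons C3 and C5 take up the remaining sites. The structures and energies were obtained with OrbMol v2, which is a neural network potential. As drawn, C4-C3 forms, Pd2-C3 breaks, Pd2-C4 loosens, C5-C3 drops from a double to a single bond and Pd2-C5 goes from a dative to a single bond. At the start C4 stands across Pd2 from Br6, at the end C5 from C1, and no rearranged form was examined. In the end structure the chain runs from C4 through C3 to C5, and C5 carries Pd2.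

The forecaster had the structures, the type of step, the method and a remark on the start, but no number. The forecaster took the metal for a neutral square plane with the alkene opposite the strong donor C1, which weakened the hold on the alkene and raised the starting energy. With the alkene already beside C4, the forecaster judged the migration ready to proceed without a costly preparatory motion. Bromide opposite the aryl seemed a weak influence, leaving Pd2-C4 short and firm at the start, and a neutral metal, less electrophilic than a cationic one, argued against a very low barrier. The aryl ring, with its flanking methyls, was pictured as roughly perpendicular to the plane, the proper orientation for its ipso carbon to migrate through its ring orbitals, and its motion away from the carbene promised relief from crowding. Together these reasons led the forecaster to expect a moderate barrier and a fairly typical, slightly early saddle point for an exothermic step. The forecaster reasoned that the product traded the alkene hold and the metal-aryl bond for a strong carbon-carbon single bond and a metal-alkyl bond, with a weak ipso contact only partly filling the vacant site, and judged that this balance placed the end well downhill.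

The calculated path begins with the forming bond. C4-C3 reads 1.96 Å in the transition structure, against 2.66 Å in the first minimum and 1.53 Å in the second minimum, and for C4-C3 at the saddle point the guess stood at 2.02 Å, 0.06 Å too long. Pd2-C4 goes from 2.03 Å in the first minimum to 2.14 Å at the transition state, and the guess for Pd2-C4 at the saddle point, 2.10 Å, was 0.04 Å too short. The ethene unit comes next. In the first minimum Pd2-C3 is 2.35 Å, at the saddle point 2.41 Å, in the second minimum 2.72 Å. At the transition state Pd2-C5 is 2.09 Å, in the second minimum 2.03 Å. C5-C3 measures 1.42 Å in the transition state, against 1.35 Å in the first minimum and 1.52 Å in the second minimum. The contacts to the spectator ligands complete the set. Pd2-C1 is 2.04 Å in the first minimum, 2.09 Å at the saddle and 2.16 Å in the second minimum. Pd2-Br6 stands at 2.48 Å in the transition structure, against 2.54 Å in the first minimum and 2.44 Å in the second minimum. The alkene starts near the plane of the other ligands, so no turn from an upright form is in the barrier. OrbMol v2 approximates ωB97M-V/def2-TZVPD, and a small network trained at that level on like steps corrected its electronic energies. At the end C4 still fills a site on Pd2, and the drawing gives this looser hold as an arrow. Barriers are counted from the starting minimum, as gas-phase electronic energy. This step carries an 11.6 kcal/mol barrier. A single initial conformer lies behind the barrier. On the barrier the forecaster offered 15.0 kcal/mol, which is 3.4 kcal/mol too high. The end lies 7.3 kcal/mol below the start, which leaves 18.9 kcal/mol for the reverse step. The guess for the end minus the start, -13.0 kcal/mol, lay 5.7 kcal/mol too low.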